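Notes on this step. The forecaster could see the structures, the bonds that change, the level, the medium and what was asked. Every number of the calculation stayed hidden from it.

The reaction as drawn is `[NH:6]=[CH2:8].CN(N)[C:5](O)([OH:4])[CH2:7]C>>CN(N)[C:5](O)=[O:4].C[CH2:7][CH2:8][NH2:6]`. Partner A is `C[CH2:7][C:5](O)([OH:4])N(C)N`, which bears H4, O4, C5 and C7, and partner B is `[CH2:8]=[NH:6]`, which bears N6 and C8.

Reading the drawing: C5 carries two hydroxyl groups, a nitrogen with a methyl group and an amino group on it, and the ethyl group through C7. H4 is bonded to O4. On the other molecule, C8 is a methylene end and N6 bears one hydrogen. C8-C7 forms and N6-H4 forms, while C7-C5 breaks and H4-O4 breaks. C5-O4 rises to a double bond and C8-N6 drops to a single bond. Going round the reacting atoms gives H4, O4, C5, C7, C8, N6 and back to H4, a ring of six atoms at the transition state.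

The forecaster reasoned that a migrating carbon would overlap poorly in the bent ring. It expected the barrier to stand above that of an ordinary proton transfer. The forecaster argued that the second hydroxyl and the hydrazine nitrogen should ease the breaking of the carbon-carbon bond. The forecaster thought the new carbonyl and amine would temper the barrier somewhat. The proton should be well on its way at the saddle point, since oxygen-to-nitrogen proton motion should be cheap. The emerging carbonyl should pull it along. It guessed a length for H4-O4 from this picture. The forecaster pictured C8-C7 as the sluggish coordinate, and it guessed a length for that bond too. The forecaster concluded that an advanced proton shift set against an unfinished carbon-carbon bond would give a central transition state.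

Now the calculation. The saddle point carries a single imaginary frequency of 563i cm-1.

Start with the proton. Partner A begins with H4-O4 measuring 0.99 Å at the reactant end of the path, and the saddle point has H4-O4 measuring 1.55 Å at the transition state. The forecast of 1.18 Å for H4-O4 is 0.37 Å shorter than the calculated value. On the receiving nitrogen, the saddle point has N6-H4 measuring 1.07 Å, and the other end of the path has N6-H4 measuring 1.02 Å at the product end of the path.

Next, the carbon in transit. Its new partner stands at a distance given by C8-C7 measuring 2.39 Å at the transition state. The forecast of 2.15 Å for C8-C7 is 0.24 Å shorter than the calculated value. The finished bond comes out as C8-C7 measuring 1.53 Å at the product end of the path. The bond that C5 gives up opens with C7-C5 measuring 1.54 Å at the reactant end of the path and reaches C7-C5 measuring 2.12 Å at the transition state.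

Now the energetic cost. What follows is electronic energy at ωB97M-V/def2-TZVP on geometries from B3LYP-D3(BJ)/def2-SVP in the gas phase wherever nothing else is named, with each barrier counted from the complex of the two partners. Partner A costs 128.9 kcal/mol of electronic energy to distort partner A into its transition-state shape at B3LYP-D3(BJ)/def2-SVP in the gas phase. Partner B costs 6.0 kcal/mol of electronic energy to distort partner B into its transition-state shape at B3LYP-D3(BJ)/def2-SVP in the gas phase. Between the two, the saddle point holds an electronic interaction energy of -87.7 kcal/mol between the two distorted partners at the transition state at B3LYP-D3(BJ)/def2-SVP in the gas phase. The 128.9 kcal/mol of electronic energy to distort partner A, the 6.0 kcal/mol of electronic energy to distort partner B and the electronic interaction energy of -87.7 kcal/mol between them add up to the barrier of 47.2 kcal/mol in electronic energy above the separated molecules at B3LYP-D3(BJ)/def2-SVP in the gas phase. The step has to pass a barrier in electronic energy above the complex of the two partners at ωB97M-V/def2-TZVP//B3LYP-D3(BJ)/def2-SVP in the gas phase that comes to 65.0 kcal/mol. The blind forecast of 40.0 kcal/mol for the barrier in electronic energy above the complex of the two partners at ωB97M-V/def2-TZVP//B3LYP-D3(BJ)/def2-SVP in the gas phase lies 25.0 kcal/mol under the calculated value. Next comes a reaction energy in electronic energy between the minima at the two ends of the path at ωB97M-V/def2-TZVP//B3LYP-D3(BJ)/def2-SVP in the gas phase that comes to -30.0 kcal/mol. For the frontier orbitals, the gap from the HOMO of partner A to the LUMO of partner B at B3LYP-D3(BJ)/def2-SVP, 5.8 eV, is smaller than the gap from the HOMO of partner B to the LUMO of partner A at B3LYP-D3(BJ)/def2-SVP, 8.3 eV.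

Final question: how far has each bond come? By bond order is meant the Wiberg bond order in the IAO basis, by charge the IAO charge, at B3LYP-D3(BJ)/def2-SVP. For the atom in transit, the reactant end has C7 with a charge of -0.25 e at the reactant end of the path, and the saddle point has C7 with a charge of -0.41 e at the transition state. The forming pair has a C8-C7 bond order of 0.29 and an N6-H4 bond order of 0.71. The breaking pair has a C7-C5 bond order of 0.47 and an H4-O4 bond order of 0.17. The two bonds that change order carry a C5-O4 bond order of 1.40 and a C8-N6 bond order of 1.57. Measured as progress, C8-C7 has covered 29% of the way to its product bond order, and N6-H4 has covered 77% of the way to its product bond order. For the breaking pair, C7-C5 has covered 51% of the way to its product bond order, and H4-O4 has covered 80% of the way to its product bond order. On average the four forming and breaking bonds stand at 59% of their change in bond order. The blind forecast that the transition state would be central holds: the transition state is central.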